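The bond that has to break in `C[C:6]1(C)[C:5](=O)[CH:8]=[C:7]1C1CC1>>C[C:6](C)=[C:7](C1CC1)[CH:8]=[C:5]=O` is C5-C6, the ring bond between the carbonyl carbon and the carbon carrying the two methyl groups. Reading the two sides of the drawing, C5-C8 rises to a double bond, C7-C6 rises to a double bond, and C8-C7 drops to a single bond, all in the same step. As drawn, from left to right, this step is an electrocyclic ring opening of a cyclobutenone to a vinylketene.

The drawing is easy to follow from there. The four-membered ring of the reactant is gone in the product, while the cyclopropyl group stays on C7, the oxygen stays on C5, C6 keeps its two methyl groups and C8 keeps its hydrogen.

Before I plan around this step, I want a number for it, and I want to know how much that number hangs on the level behind it. How high is the saddle point between these two structures? When the same structures go to other levels, how far apart do the barriers land? A barrier quoted for a step is always a barrier at some level. I want them side by side.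

The saddle point and the minima on both sides were optimised at B3LYP-D3(BJ)/def2-SVP, and each other level here is a single point on those geometries. The setting, unless another is named: electronic energy, B3LYP-D3(BJ)/def2-SVP, the gas phase, with a barrier measured from the reactant at its lowest located minimum. The geometry's own level gives a barrier that comes to 28.2 kcal/mol above the reactant at its lowest located minimum, in electronic energy at B3LYP-D3(BJ)/def2-SVP in the gas phase. The first single point gives a barrier that comes to 28.2 kcal/mol above the reactant at its lowest located minimum, in electronic energy at B3LYP/6-31G(d)//B3LYP-D3(BJ)/def2-SVP in the gas phase. The second single point gives a barrier that comes to 30.2 kcal/mol above the reactant at its lowest located minimum, in electronic energy at M06-2X/def2-TZVP//B3LYP-D3(BJ)/def2-SVP in the gas phase.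

Now the product against the reactant, in the same order of levels. The geometry's own level gives a 3.2 kcal/mol reaction energy between the reactant and the product, each at its lowest located minimum, in electronic energy at B3LYP-D3(BJ)/def2-SVP in the gas phase. The first single point gives a 4.0 kcal/mol reaction energy between the reactant and the product, each at its lowest located minimum, in electronic energy at B3LYP/6-31G(d)//B3LYP-D3(BJ)/def2-SVP in the gas phase. The second single point gives a 2.1 kcal/mol reaction energy between the reactant and the product, each at its lowest located minimum, in electronic energy at M06-2X/def2-TZVP//B3LYP-D3(BJ)/def2-SVP in the gas phase.

Back to the barrier, with each single point set against the geometry's own level. Going from B3LYP-D3(BJ)/def2-SVP to B3LYP/6-31G(d)//B3LYP-D3(BJ)/def2-SVP, in electronic energy in the gas phase, moves the barrier, counted from the reactant at its lowest located minimum, by 0.0 kcal/mol: the two values count as about the same. For the second single point, going from B3LYP-D3(BJ)/def2-SVP to M06-2X/def2-TZVP//B3LYP-D3(BJ)/def2-SVP, in electronic energy in the gas phase, raises the barrier, counted from the reactant at its lowest located minimum, by 2.0 kcal/mol.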